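What can be said before any number appears? The structures come to begin with: `C[N:1]=[N+:7]=[N-:6].c1cncc(C[C:5]#[CH:9])c1>>C[n:1]1[n:7][n:6][cH:9][c:5]1Cc1cccnc1`. On the azide chain N1, N7, N6, a methyl group sits on N1, and N6 at the other end carries no group. On the alkyne, C9 bears a hydrogen, and C5 bears a methylene group that links it to a pyridine ring. The step drawn here, read from left to right, is a 1,3-dipolar cycloaddition of an azide to an alkyne. Two bonds form, N1-C5 and N6-C9, so the nitrogen with the methyl group ends up next to the carbon with the methylene group, in a five-membered ring of N1, N7, N6, C9 and C5.

At the saddle point the reacting atoms form a ring of five atoms. That saddle point and the minima on both sides were optimised at B3LYP-D3(BJ)/def2-SVP, and every further level is a single point on those geometries. What has to be known, then? How high is the barrier on these structures, what is the reaction energy, and how far do the two numbers differ from level to level? A sceptic starts at the geometry's own level and takes nothing else for granted. Unless the sentence names something else, read every energy as electronic energy at B3LYP-D3(BJ)/def2-SVP in the gas phase and every barrier as measured from the separated molecules. The calculation finds a barrier that comes to 12.0 kcal/mol above the separated molecules, in electronic energy at B3LYP-D3(BJ)/def2-SVP in the gas phase. The step as a whole comes with a -76.7 kcal/mol reaction energy between the separate, relaxed molecules of the two sides, in electronic energy at B3LYP-D3(BJ)/def2-SVP in the gas phase.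

Is that barrier a property of the structures alone, or of the level as well? The next level to ask about keeps the basis set and bears the name B3LYP/def2-SVP. Here the calculation returns a barrier that comes to 19.6 kcal/mol above the separated molecules, in electronic energy at B3LYP/def2-SVP//B3LYP-D3(BJ)/def2-SVP in the gas phase. For the two sides of the step there stands a -69.8 kcal/mol reaction energy between the separate, relaxed molecules of the two sides, in electronic energy at B3LYP/def2-SVP//B3LYP-D3(BJ)/def2-SVP in the gas phase. In electronic energy in the gas phase, the change from B3LYP-D3(BJ)/def2-SVP to B3LYP/def2-SVP//B3LYP-D3(BJ)/def2-SVP raises the barrier, counted from the separated molecules, by 7.6 kcal/mol.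

Now the basis set, with the name of the functional held. What does B3LYP-D3(BJ)/6-31G(d) bring? The saddle point comes out with a barrier that comes to 10.8 kcal/mol above the separated molecules, in electronic energy at B3LYP-D3(BJ)/6-31G(d)//B3LYP-D3(BJ)/def2-SVP in the gas phase. The two sides are separated by a -78.3 kcal/mol reaction energy between the separate, relaxed molecules of the two sides, in electronic energy at B3LYP-D3(BJ)/6-31G(d)//B3LYP-D3(BJ)/def2-SVP in the gas phase. In electronic energy in the gas phase, the change from B3LYP-D3(BJ)/def2-SVP to B3LYP-D3(BJ)/6-31G(d)//B3LYP-D3(BJ)/def2-SVP lowers the barrier, counted from the separated molecules, by 1.2 kcal/mol. And what of B3LYP-D3(BJ)/def2-TZVP? On the same structures the calculation has a barrier that comes to 16.1 kcal/mol above the separated molecules, in electronic energy at B3LYP-D3(BJ)/def2-TZVP//B3LYP-D3(BJ)/def2-SVP in the gas phase. Beside it stands a -68.8 kcal/mol reaction energy between the separate, relaxed molecules of the two sides, in electronic energy at B3LYP-D3(BJ)/def2-TZVP//B3LYP-D3(BJ)/def2-SVP in the gas phase. In electronic energy in the gas phase, the change from B3LYP-D3(BJ)/def2-SVP to B3LYP-D3(BJ)/def2-TZVP//B3LYP-D3(BJ)/def2-SVP raises the barrier, counted from the separated molecules, by 4.1 kcal/mol.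

Two further levels differ from the geometry's own in functional and in basis set alike, and each has to be asked the same two questions. What stands at PBE0-D3(BJ)/def2-TZVP? The answer for the saddle point is a barrier that comes to 15.4 kcal/mol above the separated molecules, in electronic energy at PBE0-D3(BJ)/def2-TZVP//B3LYP-D3(BJ)/def2-SVP in the gas phase. For the whole step it is a -79.7 kcal/mol reaction energy between the separate, relaxed molecules of the two sides, in electronic energy at PBE0-D3(BJ)/def2-TZVP//B3LYP-D3(BJ)/def2-SVP in the gas phase. In electronic energy in the gas phase, the change from B3LYP-D3(BJ)/def2-SVP to PBE0-D3(BJ)/def2-TZVP//B3LYP-D3(BJ)/def2-SVP raises the barrier, counted from the separated molecules, by 3.4 kcal/mol. What, finally, does ωB97X-D/6-311+G(d,p) bring? Its saddle point carries a barrier that comes to 17.6 kcal/mol above the separated molecules, in electronic energy at ωB97X-D/6-311+G(d,p)//B3LYP-D3(BJ)/def2-SVP in the gas phase. The step as drawn comes with a -78.3 kcal/mol reaction energy between the separate, relaxed molecules of the two sides, in electronic energy at ωB97X-D/6-311+G(d,p)//B3LYP-D3(BJ)/def2-SVP in the gas phase. In electronic energy in the gas phase, the change from B3LYP-D3(BJ)/def2-SVP to ωB97X-D/6-311+G(d,p)//B3LYP-D3(BJ)/def2-SVP raises the barrier, counted from the separated molecules, by 5.6 kcal/mol.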